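How does the reaction `C[C:8]([C:1]#[CH:9])=[CH2:2].[H][H]>>C[C:8](=[C:1]=[CH2:9])[CH3:2]` run, how high is its barrier, and where on the path does the transition state lie?

The answer starts from the structures. The enyne `[CH:9]#[C:1][C:8](=[CH2:2])C` carries one methyl group, and that group sits on C8, the carbon next to both C2 and C1. C2 is a methylene end, joined to C8 by a double bond. C1 stands on the other side of C8 and is joined by a triple bond to C9, the terminal alkyne carbon, which bears one hydrogen. So the two outer carbons of the chain, C2 and C9, are the reacting ends, and neither carries any group beyond its hydrogens. The partner `[H][H]` is a bare hydrogen molecule, with Ha and Hb as its two atoms.

Two bonds form, C2-Ha and C9-Hb, and one breaks, Ha-Hb. Along the chain C2-C8 drops to a single bond, C8-C1 rises to a double bond and C9-C1 drops to a double bond. The product is the allene `[CH2:9]=[C:1]=[C:8](C)[CH3:2]`. The atoms C2, C8, C1, C9, Hb and Ha make up the ring of six atoms in the transition state.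

The forecaster reasoned that Ha-Hb was strong and unpolarised, and that the new bonds would have to form across the span between C2 and C9. It assumed that turning the triple bond into an allene would lower the barrier somewhat. It judged that the cost of breaking Ha-Hb would still set the barrier. The forecaster pictured partial donation from the pi system into the antibonding orbital of the hydrogen molecule. Ha-Hb should then stretch substantially before either new bond is well formed. The forecaster concluded that Ha-Hb would change ahead of C9-Hb. With Ha-Hb largely broken at the saddle point, the transition state should be late. The forecaster pictured a six-electron group transfer, and it concluded that one transition state would join the two ends of the path with no intermediate. The path should thus run in one stage.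

Now to the path itself, where numbers are needed. Throughout, barriers are counted from the complex of the two partners; unless something else is named they are given in electronic energy, in the gas phase, at B3LYP-D3(BJ)/def2-SVP. Likewise, by bond order is meant the Wiberg bond order in the IAO basis, by charge the IAO charge.

The thing to watch along the path is the set of three contacts in the ring: the distance from Ha to C2, the distance from Hb to C9, and the length of Ha-Hb. The first point to look at stands on the way up to the transition state. At 52% of the stretch of the path in which the bonds change the electronic energy at B3LYP-D3(BJ)/def2-SVP in the gas phase is 35.2 kcal/mol above the complex of the two partners, with C2-Ha at 1.73 Å (bond order 0.25), C9-Hb at 1.61 Å (0.28), Ha-Hb at 0.90 Å (0.65).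

The next question is how high the path goes and where its summit lies. The transition state comes at 60% of the stretch of the path in which the bonds change. The calculation assigns this saddle point a barrier in electronic energy above the complex of the two partners at B3LYP-D3(BJ)/def2-SVP in the gas phase that comes to 36.3 kcal/mol. Beside it stands a barrier in electronic energy above the complex of the two partners at ωB97M-V/def2-TZVP//B3LYP-D3(BJ)/def2-SVP in the gas phase that comes to 42.2 kcal/mol. As for the height of the summit, the blind forecast of 40.0 kcal/mol for the barrier in electronic energy above the complex of the two partners at B3LYP-D3(BJ)/def2-SVP in the gas phase lies 3.7 kcal/mol over the calculated value. Position on the path: the blind forecast that the transition state would be late does not hold: judged by how far the bond changes have come, the transition state is central.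

Do the bonds to hydrogen change together or one after the other? Ha-Hb is half changed at 62% of the stretch of the path in which the bonds change, C9-Hb is half changed at 65% of that stretch, and C2-Ha is half changed at 67% of that stretch. C9-Hb and C2-Ha are about equally far along at the transition state. In the matter of sequence, the blind forecast that Ha-Hb would change before C9-Hb along the path stays open: the calculation does not settle it. The forecast that the path would run in one stage holds: the path runs in one stage.

What do the three contacts look like on the far side of the summit? At 76% of the stretch of the path in which the bonds change the electronic energy at B3LYP-D3(BJ)/def2-SVP in the gas phase is 29.4 kcal/mol above the complex of the two partners, with C2-Ha at 1.45 Å (bond order 0.64), C9-Hb at 1.34 Å (0.66), Ha-Hb at 1.20 Å (0.24). The point at 76% of that stretch is not the path's end: its energy stands 70.2 kcal/mol above the minimum at the product end of the path. The calculation gives a reaction energy in electronic energy between the minima at the two ends of the path at B3LYP-D3(BJ)/def2-SVP in the gas phase that comes to -40.8 kcal/mol.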